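Let us put the step on the board: `O=[N+]([O-])c1ccc([C:1]([O:7][CH2:6][CH:9]=[CH2:5])=[NH:2])cc1>>O=[N+]([O-])c1ccc([C:1](=[O:7])[NH:2][CH2:5][CH:9]=[CH2:6])cc1`. On seeing these structures the forecaster thought of one reorganisation running through N2, C1, O7, C6, C9 and C5. The step drawn here, read from left to right, is a [3,3]-sigmatropic rearrangement of an allylic imidate to an amide (the Overman type).

We can read the changes straight off the drawing. O7-C6 breaks and N2-C5 forms, while C1-O7 rises to a double bond and N2-C1 drops to a single bond. Along the allyl chain, C6-C9 rises to a double bond and C9-C5 drops to a single bond. The aryl ring on C1 carries a nitro group at its para position.

Now let us follow the forecaster toward a barrier. The forecaster reasoned that the nitro-bearing ring would draw electron density from C1 and make that carbon more electrophilic. It reasoned that this should lower the barrier slightly. The forecaster expected the electron-poor aryl group to keep the barrier toward the lower end of its range.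

Next comes the look of the saddle point. The forecaster judged that the step would be fairly synchronous and that both partial bonds should have comparable lengths. It expected the forming N2-C5 bond to be slightly longer than the breaking O7-C6 bond. The forecaster concluded that the saddle would stand roughly in the middle of the reorganisation.

Now we turn to the calculation, and we fix our convention for the energies: what follows is electronic energy at ωB97M-V/def2-TZVP on geometries from B3LYP-D3(BJ)/def2-SVP in the gas phase, with each barrier counted from the reactant at its lowest located minimum, wherever nothing else is named. How does the product lie against the reactant? We have a reaction energy of -17.9 kcal/mol in electronic energy between the reactant and the product, each at its lowest located minimum at ωB97M-V/def2-TZVP//B3LYP-D3(BJ)/def2-SVP in the gas phase.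

What does a surrounding medium do to the climb? For one choice, at B3LYP-D3(BJ)/def2-SVP, in electronic energy, the SMD (solvation model based on density) continuum model of toluene in place of the gas phase lowers the barrier, counted from the reactant at its lowest located minimum, by 1.2 kcal/mol. For a second choice, at B3LYP-D3(BJ)/def2-SVP, in electronic energy, the SMD (solvation model based on density) continuum model of acetonitrile in place of the gas phase lowers the barrier, counted from the reactant at its lowest located minimum, by 2.4 kcal/mol.

How high is the saddle point itself? Level after level on the same structures (the saddle point and the minima on both sides, from B3LYP-D3(BJ)/def2-SVP), the barrier in electronic energy above the reactant at its lowest located minimum in the gas phase reads 34.5 kcal/mol at B3LYP-D3(BJ)/def2-SVP, 33.4 kcal/mol at B3LYP-D3(BJ)/6-31G(d), 37.4 kcal/mol at PBE0-D3(BJ)/def2-SVP, 40.7 kcal/mol at ωB97X-D/def2-SVP and 39.1 kcal/mol at ωB97M-V/def2-TZVP. The blind forecast of 27.0 kcal/mol for the barrier in electronic energy above the reactant at its lowest located minimum at ωB97M-V/def2-TZVP//B3LYP-D3(BJ)/def2-SVP in the gas phase came out 12.1 kcal/mol too low.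

Let us draw the saddle point. The six reacting atoms form a ring there, and they lie roughly as in the chair form of cyclohexane.

We take the forming bond, and we write its two distances on the board. The forming bond has an N2-C5 distance of 1.45 Å at the product end of the path, and the optimised saddle point has an N2-C5 distance of 2.15 Å at the transition state. The forecast of 2.10 Å for N2-C5 came out 0.05 Å too short, which counts as a hit.

The breaking bond gets the same treatment. It has an O7-C6 distance of 1.43 Å at the reactant end of the path, and the same saddle point has an O7-C6 distance of 1.93 Å at the transition state. The forecast of 2.00 Å for O7-C6 came out 0.07 Å too long, which counts as a hit.

Distances alone leave us short of a measure of progress, so we add a second yardstick: the charges are IAO charges and the bond orders are of Wiberg's kind, in the IAO basis, at B3LYP-D3(BJ)/def2-SVP. The two bonds that form and break carry an N2-C5 bond order of 0.34 at the transition state and an O7-C6 bond order of 0.42. Around C1 we read a C1-O7 bond order of 1.33 and an N2-C1 bond order of 1.52. Around C9 we read a C6-C9 bond order of 1.40 and a C9-C5 bond order of 1.51.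

How far has each bond come? N2-C5 stands at 34% of its change in bond order, and O7-C6 stands at 55% of its change in bond order. At the transition state, N2-C5 is less advanced than O7-C6. The two forming and breaking bonds have made 44% of their change in bond order on average at the transition state. Our last figure for the saddle point is a synchronicity of 0.77 at the transition state. The path has a single stage. The blind forecast that the transition state would be central holds: the saddle point is central.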